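The forecaster could see two drawn molecules, the list of bonds that change, and the ring that comes out of them. It could see no geometry of the saddle point, no energy, no charge and no bond order. Everything it said about these had to be reasoned from the drawings.

What do the drawings show? To name the molecules: partner A is `[H]/[N:1]=[O+:6]\[CH-:3]C`, which bears N1, C3 and O6, and partner B is `[CH:4]#[CH:2]`, which bears C2 and C4. In partner A the oxygen O6 stands in the middle, with a formal positive charge, between the nitrogen N1 and the carbon C3, which is drawn with a formal negative charge and bears a methyl group. Partner B is a two-carbon alkyne. The whole step is `[H]/[N:1]=[O+:6]\[CH-:3]C.[CH:4]#[CH:2]>>C[CH:3]1[CH:4]=[CH:2][NH:1][O:6]1`. C3-C4 forms and N1-C2 forms, so a five-membered ring closes, in which nitrogen and oxygen are neighbours. The product is `CC1C=CNO1`.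

How high would the barrier be? The forecaster reasoned that a three-atom unit with a positively charged oxygen at its centre should be high in energy and very reactive. It thought the methyl group would change little about that. The alkyne carries no substituent that could help, but the forecaster judged that the reactivity of its partner should keep the barrier low all the same.

Which new bond would be the shorter at the saddle point? The forecaster pictured the formally anionic carbon as the more nucleophilic end, and it expected the nitrogen end to come along more slowly. The carbon-carbon contact should therefore be shorter than the nitrogen-carbon contact.

Where on the path would the saddle point lie? The forecaster argued that a low barrier and a strongly energy-releasing ring closure should go with an early transition state, in which both new bonds would still be long.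

Now the optimised saddle point, beginning with its geometry. It is marked by a single imaginary frequency of 315i cm-1. For the carbon-carbon contact the structure has a C3-C4 distance of 2.46 Å at the transition state, against a C3-C4 distance of 1.51 Å at the product end of the path. On this length, the blind forecast of 2.25 Å for C3-C4 at the transition state came out 0.21 Å too short.

The other contact is that between nitrogen and the alkyne. Here the saddle point shows an N1-C2 distance of 2.45 Å, and the finished ring has an N1-C2 distance of 1.40 Å at the product end of the path. The blind forecast of 2.45 Å for N1-C2 at the transition state came out exactly right, which counts as a hit.

How far have the bonds changed at this point? A word on the terms: by bond order is meant the Wiberg bond order in the IAO basis, by charge the IAO charge, at B3LYP-D3(BJ)/def2-SVP. By this count the bond order of C3-C4 at the transition state, 0.20, and that of N1-C2, 0.21, are about the same. Set against the product, the two forming bonds have made 19% of their change in bond order on average at the transition state. The alkyne bond keeps a C2-C4 bond order of 2.74. As to the place of the saddle point on the path, the blind forecast that the transition state would be early holds: this is an early transition state.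

Does charge move between the two molecules? In the calculation partner A has given up 0.04 e of charge at the transition state, and partner B has taken up 0.04 e of charge at the transition state.

What remains is the energy. The convention comes before the values: energies are given in electronic energy at ωB97M-V/def2-TZVP//B3LYP-D3(BJ)/def2-SVP in the gas phase, unless something else is named, and a barrier is counted from the complex of the two partners. From complex to ring the calculation finds a -90.5 kcal/mol reaction energy in electronic energy between the minima at the two ends of the path at ωB97M-V/def2-TZVP//B3LYP-D3(BJ)/def2-SVP in the gas phase. With the geometry's own method the climb comes out as a barrier of 5.0 kcal/mol in electronic energy above the complex of the two partners at B3LYP-D3(BJ)/def2-SVP in the gas phase. A second functional on the same structures yields a barrier of 6.1 kcal/mol in electronic energy above the complex of the two partners at M06-2X/def2-TZVP//B3LYP-D3(BJ)/def2-SVP in the gas phase. The reference method of this text gives a barrier of 6.0 kcal/mol in electronic energy above the complex of the two partners at ωB97M-V/def2-TZVP//B3LYP-D3(BJ)/def2-SVP in the gas phase. Concerning this height, the blind forecast of 10.0 kcal/mol for the barrier in electronic energy above the complex of the two partners at ωB97M-V/def2-TZVP//B3LYP-D3(BJ)/def2-SVP in the gas phase came out 4.0 kcal/mol too high.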